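Let us read the groups off the board in `C/[N:9]=[C:8](C)\[C:6](C)=[CH:3]/N>>C[N:9]1[C:8](C)=[C:6](C)[C@H:3]1N`. N9 is the imine nitrogen and carries a methyl group. C8 is its double-bond partner and carries a methyl group, and C6 next to it carries another. C3 is doubly bonded to C6, and it carries an amino group and one hydrogen. The chain runs N9, C8, C6, C3, so joining its two ends gives a four-membered ring in the drawn product. C3-N9 is the bond that forms. C6-C3 drops to a single bond, C8-N9 drops to a single bond, and C8-C6 rises to a double bond.

What should we make of that from the structures alone? The forecaster reasoned that forming the ring would cost conjugation and would run uphill. It expected a transition state closer to the ring than to the open chain, a late one. The forecaster thought the amino group on C3 would push electron density toward N9 and would lower the energy of the transition state. The forecaster judged the height of the barrier by weighing the difficulty of the closure against that donor help. The forecaster concluded that one bond-forming event with no intermediate would give a path in one stage.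

Now we turn to the calculation. Unless something else is named, an energy here is an electronic energy at B3LYP-D3(BJ)/def2-SVP in the gas phase, and a barrier is counted from the minimum at the reactant end of the path. Charges are IAO charges and bond orders are Wiberg bond orders in the IAO basis.

The bond to look at is C3-N9. At 3% of the stretch of the path in which the bonds change the electronic energy at B3LYP-D3(BJ)/def2-SVP in the gas phase is 27.7 kcal/mol above the minimum at the reactant end of the path, with C3-N9 at 2.84 Å (bond order 0.08). Then we read C3-N9 once more. At 49% of that stretch the energy is 56.8 kcal/mol, with C3-N9 at 2.34 Å (bond order 0.38). The point at 49% of that stretch is not the path's end: its energy stands 42.3 kcal/mol above the minimum at the product end of the path. The calculation gives a reaction energy of 14.5 kcal/mol in electronic energy between the minima at the two ends of the path at B3LYP-D3(BJ)/def2-SVP in the gas phase.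

Where does the transition state lie? The transition state comes at 51% of the stretch of the path in which the bonds change. How far has the bond change come there? The blind forecast that the transition state would be late does not hold: judged by how far the bond change has come at the transition state, 41% (under 40% early, over 60% late), the transition state is central; the per cent of the stretch says where it lies on the way, which is another measure.

How high is the barrier? We compute a 60.7 kcal/mol barrier in electronic energy above the minimum at the reactant end of the path at ωB97M-V/def2-TZVP//B3LYP-D3(BJ)/def2-SVP in the gas phase. Beside it stands a 56.8 kcal/mol barrier in electronic energy above the minimum at the reactant end of the path at B3LYP-D3(BJ)/def2-SVP in the gas phase. The blind forecast of 36.0 kcal/mol for the barrier in electronic energy above the minimum at the reactant end of the path at B3LYP-D3(BJ)/def2-SVP in the gas phase was 20.8 kcal/mol too low.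

And the profile as a whole? The blind forecast that the path would run in one stage holds: the path has a single stage.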